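Let us put the step on the board: `c1nc(n2nc(-c3c(cc(Cl)cc3)F)nc2[n:5]1)N.[CH3:7][Cl:4]>>c12[n+:5](cnc(n2nc(-c2c(F)cc(cc2)Cl)n1)N)[CH3:7].[Cl-:4]`. We read the left side first. The substrate is two fused rings, one six-membered and one five-membered. The six-membered ring bears the amino group, and the five-membered ring bears the chlorofluorophenyl group. N5 is a nitrogen of the ring with the amino group, and it carries no substituent. Its two neighbours are carbons: one bears a hydrogen, and the other is shared by both rings. C7 carries three hydrogens and Cl4. On the right, the new bond N5-C7 forms and C7-Cl4 breaks. N5 carries a formal positive charge, and Cl4 is a chloride anion.

As drawn, the step is a halide displacement at carbon by a pyridine-type nitrogen.

How high is the barrier of this step? And when we say "the barrier", which number do we mean? What does the kind of energy do to it, and what does the zero of the count do?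

On the board we note the setting: gas-phase electronic energy, with barriers measured from the isolated molecules, unless said otherwise. Both geometries and energies were computed with OrbMol v2 (a neural network potential). For the bare electronic energy, the computation shows a 36.7 kcal/mol barrier, in electronic energy, above the separated molecules. The path started from a single starting conformer.

Now we turn to free energy. The treatment of low modes after Grimme gives each vibration an entropy between that of a harmonic oscillator and that of a free rotor, nearer the rotor the softer the vibration, while zero-point energy and enthalpy stay harmonic. For the same saddle point, we now read a 48.5 kcal/mol barrier, in free energy (Grimme's treatment of low modes, at 298 K and 1 atm), above the isolated molecules. Put as a shift, in free energy, the barrier counted from the isolated molecules is 11.8 kcal/mol higher than in electronic energy.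

Where do we begin the count? With two partners there are two choices: the molecules apart, or the pair held in one minimum. Taking the pair, the calculation places the saddle point at a 39.9 kcal/mol barrier, in electronic energy, above the complex of the two partners. Set side by side, the electronic barrier is 3.2 kcal/mol higher from the complex of the two partners than from the separate molecules. The free-energy counterpart is a 42.2 kcal/mol barrier, in free energy, above the two partners' complex. The potential aims to copy ωB97M-V with def2-TZVPD.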